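Groups on the reacting atoms, as drawn in `[H]/[C-:3]=[N+:6](\N)C(C)=O.C[CH3:4]>>CC(=O)[N:6](N)[CH2:3][CH2:4]C`: N6 carries an amino group and an acetyl group, C3 carries one hydrogen, and C4 is a methyl carbon of ethane.

A carbon-carbon bond forms, a carbon-hydrogen bond forms, a carbon-hydrogen bond breaks and a carbon-nitrogen double bond becomes a single bond: this pattern the step shares with the other members of its class, steps that start from two molecules, all from a public data set, all recomputed at one level. Of a structure only the changing bonds, and which of them have an atom in common, decide on membership; 10 non-hydrogen atoms is the largest member's size.

Now this step, for my own reference. In `[H]/[C-:3]=[N+:6](\N)C(C)=O` the formal charges sit on neighbouring atoms: minus on C3, plus on N6, with the double bond between them. N6 has three neighbours, namely C3, the amino nitrogen and the carbonyl carbon of the acetyl group. The partner, `C[CH3:4]`, is uncharged, and its two methyl carbons are equivalent; C4 is simply the one that reacts, and H4 is one of its three hydrogens.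

C4-H4 breaks. C3 binds both of the atoms from that broken bond: C3-H4 forms and C3-C4 forms in the same step, so two new bonds end on C3. C3-N6 drops to a single bond. At the saddle point C3, C4 and H4 make a three-membered ring, with N6 outside it.

Two molecules give one, `C[CH2:4][CH2:3][N:6](N)C(C)=O`. What is new in it: C3 now bears two hydrogens, the former H4 among them, and is bonded to C4; C4 bears two hydrogens and the other carbon of ethane, which makes a chain of three carbons on N6. Both formal charges are gone.

B3LYP-D3(BJ)/def2-SVP for energies, geometries and harmonic frequencies alike, ideal gases at 298.15 K and 1 atm each; in this class two molecules meet at the saddle point, and barriers count from the separated molecules. To the electronic barrier are added the changes in zero-point energy and thermal enthalpy and the entropy term, which is minus the temperature times the change in entropy. This step's barrier goes from 13.9 kcal/mol in electronic energy to 23.0 kcal/mol in free energy: by +9.1 kcal/mol. Two molecules become one unit at the saddle point, so free motion turns into vibration: the entropy term alone comes to +9.8 kcal/mol. Over 38 counted steps of the class: a median correction of +9.3 kcal/mol, +7.8 kcal/mol to +10.6 kcal/mol for four in five; this step's correction lies inside that range. For a further step of the class: its electronic barrier plus 9.3 kcal/mol, margin 1.5 kcal/mol: enough in at least four of five counted steps. Tried on this step: 13.9 kcal/mol and 9.3 kcal/mol add up to 23.2 kcal/mol; the calculation gives 23.0 kcal/mol: 0.2 kcal/mol off, inside the margin. On the same geometries the more reliable ωB97M-V/def2-TZVP gives this step an electronic barrier of 21.1 kcal/mol.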